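`C=C[C:8]#[N+:3][O-:1].CO[C:6]#[CH:9]`

Notes to self, so I can rebuild this step from the structures later.

Two bonds have to be made: C8-C6 and O1-C9. Nothing has to be broken outright: every atom keeps the neighbours it starts with. The step as drawn: `C=C[C:8]#[N+:3][O-:1].CO[C:6]#[CH:9]>>C=C[c:8]1[n:3][o:1][cH:9][c:6]1OC`.

Reading the left side: in `C=C[C:8]#[N+:3][O-:1]`, C8 carries the vinyl group and is drawn triple to N3. N3 has the formal plus charge, and O1, bonded to N3, has the formal minus charge. In `[CH:9]#[C:6]OC`, C6 and C9 are the two alkyne carbons, drawn triple to each other; C6 carries the methoxy group and C9 a hydrogen. On the right, `C=C[c:8]1[n:3][o:1][cH:9][c:6]1OC` has a ring of five atoms, going round C8, N3, O1, C9, C6 and back to C8, with no formal charges. The three atoms C8, N3 and O1 come from one molecule, the two atoms C6 and C9 from the other. So C8 meets C6, the carbon with the methoxy group, and O1 meets C9, the carbon with the hydrogen. The vinyl group stays on C8 and the methoxy group on C6. C8-N3 and C6-C9 are drawn triple on the left and stand as ring bonds on the right.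

The step drawn here, read from left to right, is a 1,3-dipolar cycloaddition of a nitrile oxide to an alkyne.

Conventions for these notes: the level is B3LYP-D3(BJ)/def2-SVP in the gas phase, the energies are given in electronic energy and a barrier is counted from the complex of the two partners, unless something else is named. Also, by bond order is meant the Wiberg bond order in the IAO basis.

The atoms to watch along the path are the pairs C8 and C6, and O1 and C9. 4% of the way along the stretch of the path in which the bonds change, the electronic energy at B3LYP-D3(BJ)/def2-SVP in the gas phase lies 12.2 kcal/mol above the complex of the two partners; C8-C6 measures 2.46 Å (bond order 0.08), O1-C9 measures 2.55 Å (0.07).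

Where does the transition state lie? The transition state comes at 23% of the stretch of the path in which the bonds change. Judged by how far the bond changes have come at the transition state, 20% on average (under 40% early, over 60% late), the transition state is early; the per cent of the stretch says where it lies on the way, which is another measure.

How high does that saddle point stand? The climb comes out as a 16.2 kcal/mol barrier above the complex of the two partners, in electronic energy at B3LYP-D3(BJ)/def2-SVP in the gas phase. Beside it stands a 19.5 kcal/mol barrier above the complex of the two partners, in electronic energy at ωB97M-V/def2-TZVP//B3LYP-D3(BJ)/def2-SVP in the gas phase. The path runs in one stage.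

What do C8-C6 and O1-C9 look like toward the close of the stretch? 98% of the way along the stretch of the path in which the bonds change, the electronic energy at B3LYP-D3(BJ)/def2-SVP in the gas phase lies 66.0 kcal/mol below the complex of the two partners; C8-C6 measures 1.48 Å (bond order 1.11), O1-C9 measures 1.48 Å (1.03). At 98% of that stretch the path is not yet at its end: the energy there lies 12.3 kcal/mol above the minimum at the product end of the path. The calculation gives a reaction energy that comes to -78.3 kcal/mol between the minima at the two ends of the path, in electronic energy at B3LYP-D3(BJ)/def2-SVP in the gas phase.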